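The frontier orbitals of the two partners open the analysis of this step: partner A is `C/C(F)=[C:3](\[O-:8])[NH+:2](C)C`, which bears N2, C3, H2 and O8, and partner B is `[OH2:9]`, which bears H9 and O9. The calculation places the HOMO of partner A at -5.1 eV at B3LYP-D3(BJ)/ma-def2-SVP (with p functions on hydrogen) and the HOMO of partner B at -8.8 eV at B3LYP-D3(BJ)/ma-def2-SVP (with p functions on hydrogen). For the empty orbitals it gives the LUMO of partner A at 0.1 eV at B3LYP-D3(BJ)/ma-def2-SVP (with p functions on hydrogen) and the LUMO of partner B at 1.2 eV at B3LYP-D3(BJ)/ma-def2-SVP (with p functions on hydrogen). Which pairing of an occupied orbital on one partner with an empty orbital on the other has the narrower separation? The gap from the HOMO of partner A to the LUMO of partner B at B3LYP-D3(BJ)/ma-def2-SVP (with p functions on hydrogen), 6.3 eV, is smaller than the gap from the HOMO of partner B to the LUMO of partner A at B3LYP-D3(BJ)/ma-def2-SVP (with p functions on hydrogen), 8.9 eV.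

The step as drawn reads `C/C(F)=[C:3](/[NH+:2](C)C)[O-:8].[OH2:9]>>C/C(F)=[C:3](/[N:2](C)C)[OH:8].[OH2:9]`. As drawn, from left to right, this step is a proton transfer step of an addition of a nitrogen nucleophile to a heterocumulene (the proton moves in the zwitterion over one relay molecule). In partner A, N2 bears two methyl groups and H2 and has a positive formal charge. C3 links N2 to O8, which has a negative formal charge, and C3 stands in a double bond to a carbon bearing fluorine and a methyl group. Two bonds form, H2-O9 and O8-H9, and two break, H2-N2 and O9-H9. H2 passes from N2 to O9 of partner B, and H9 passes from O9 to O8 of partner A. In the product, N2 and O8 carry no formal charge.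

How long are these four bonds at the saddle point? The optimised structure has 1.41 Å for H2-O9 and 1.10 Å for O8-H9 and 1.15 Å for H2-N2 and 1.36 Å for O9-H9 at the transition state. The two bonds that break start from H2-N2 measuring 1.04 Å at the reactant end of the path and O9-H9 measuring 1.00 Å. The two bonds that form end with H2-O9 measuring 0.99 Å at the product end of the path and O8-H9 measuring 0.98 Å.

How far has each bond come? By bond order is meant the Wiberg bond order in the IAO basis, by charge the IAO charge, at B3LYP-D3(BJ)/ma-def2-SVP (with p functions on hydrogen). Around H2, H2-O9 stands at 31% of its change in bond order at the transition state, and H2-N2 stands at 30% of its change in bond order. Along the path H2-O9 and H2-N2 change together. Around H9, O8-H9 stands at 65% of its change in bond order at the transition state, and O9-H9 stands at 62% of its change in bond order. Over all four bonds, the four forming and breaking bonds have made 47% of their change in bond order on average.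

Does charge pass between the partners on the way to the saddle point? Partner A has given up 0.18 e of charge at the transition state, and partner B has taken up 0.18 e of charge at the transition state.

Where between reactant and product does this structure lie? This is a central transition state, and along the path the bonds change in one stage.

What remains is the energy. What follows is electronic energy at ωB97M-V/def2-TZVP on geometries from B3LYP-D3(BJ)/ma-def2-SVP (with p functions on hydrogen) in a conductor-like polarizable continuum model of water, with each barrier counted from the complex of the two partners, wherever nothing else is named; the geometries were optimised in that medium too. The climb to the saddle point comes out as an 8.5 kcal/mol barrier above the complex of the two partners, in electronic energy at ωB97M-V/def2-TZVP//B3LYP-D3(BJ)/ma-def2-SVP (with p functions on hydrogen) in a conductor-like polarizable continuum model of water. For the step as a whole, the computed result is a -4.3 kcal/mol reaction energy between the minima at the two ends of the path, in electronic energy at ωB97M-V/def2-TZVP//B3LYP-D3(BJ)/ma-def2-SVP (with p functions on hydrogen) in a conductor-like polarizable continuum model of water.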